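`C[C:8](=[CH:2][CH-:5][N+:1](c1ccc([N+](=O)[O-])cc1)=[CH2:10])[CH3:4]`

How much does the barrier for carrying H4 from C4 to C10 care about the group on N1? We put the 4-nitrophenyl member on the board as drawn: `C[C:8](=[CH:2][CH-:5][N+:1](c1ccc([N+](=O)[O-])cc1)=[CH2:10])[CH3:4]>>C[C:8](/[CH:2]=[CH:5]\[N:1](c1ccc([N+](=O)[O-])cc1)[CH3:10])=[CH2:4]`. H4 starts on C4, one of the two methyl carbons on C8, and ends on C10, the methylene end attached to N1. In the same step, H4-C4 breaks and H4-C10 forms. Along the chain, C8-C2 drops to a single bond and C2-C5 rises to a double bond. At its two ends, C4-C8 rises to a double bond and N1-C10 drops to a single bond.

Now we write the partner underneath: `[CH2:10]=[N+:1]([CH-:5][CH:2]=[C:8](C)[CH3:4])COC(C)=O`. The labels carry over, and the acetoxymethyl group stands on N1 where the 4-nitrophenyl group stood. The change sits next to C10, the atom that gains H4. C4, the atom that loses H4, lies at the other end of the chain, with C5, C2 and C8 in between.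

That leaves us three questions. What happens to the barrier? What becomes of H4-C10, the bond beside the change, and then of H4-C4? And where does the step end?

We need a convention for the energies: unless the sentence names something else, read every energy as electronic energy at ωB97M-V/def2-TZVP on geometries from B3LYP-D3(BJ)/def2-SVP in the gas phase and every barrier as measured from the reactant at its lowest located minimum. We make the swap on N1, and from the 4-nitrophenyl member to the acetoxymethyl member the barrier in electronic energy above the reactant at its lowest located minimum at ωB97M-V/def2-TZVP//B3LYP-D3(BJ)/def2-SVP in the gas phase goes down by 1.4 kcal/mol, from 5.6 kcal/mol to 4.2 kcal/mol.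

Next we look inside each transition state, and we fix our terms for that: charges are IAO charges and bond orders are Wiberg bond orders in the IAO basis, at B3LYP-D3(BJ)/def2-SVP. We take H4-C10 and H4-C4 as a pair, starting with the 4-nitrophenyl group on N1. H4-C4 and H4-C10 are about equally far along at the transition state of the 4-nitrophenyl member. We put the same question to the partner. H4-C4 and H4-C10 are about equally far along at the transition state of the acetoxymethyl member. Setting the two saddle points side by side, the two members are about the same in the share of its change in bond order that H4-C10 has made, the share of its change in bond order that H4-C4 has made, the charge on H4, the charge on C4 and the charge on C10, all at the transition state. Where on the path do these saddle points stand? The transition state is early in both members.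

We move on to the far end of the step, `[CH2:4]=[C:8](C)/[CH:2]=[CH:5]\[N:1]([CH3:10])c1ccc([N+](=O)[O-])cc1` and `[CH2:4]=[C:8](C)/[CH:2]=[CH:5]\[N:1]([CH3:10])COC(C)=O`, where C10 has become a methyl group on N1 and C4 a methylene end on C8. For this pair of products, the reaction energy in electronic energy between the reactant and the product, each at its lowest located minimum at ωB97M-V/def2-TZVP//B3LYP-D3(BJ)/def2-SVP in the gas phase for the 4-nitrophenyl member, -33.2 kcal/mol, and that for the acetoxymethyl member, -32.5 kcal/mol, are about the same. We close the board with one last pair of values: the barrier in electronic energy above the reactant at its lowest located minimum at B3LYP-D3(BJ)/def2-SVP in the gas phase for the 4-nitrophenyl member, 3.6 kcal/mol, and that for the acetoxymethyl member, 3.2 kcal/mol, are about the same.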